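What can be read straight off the two molecules? The diene `COC/[CH:5]=[CH:1]/[CH:3]=[CH:2]/C` is a chain of four carbons, C5, C1, C3 and C2, with double bonds between C5 and C1 and between C3 and C2. C5 carries a methoxymethyl group and C2 a methyl group. The aldehyde `FC[CH:9]=[O:6]` has its carbon C9 doubly bonded to O6, with a fluoromethyl group on C9. The two ends of the diene differ, and so do the two ends of the aldehyde. What does that leave open?

Two pairings are open. In one of them, C2-C9 and C5-O6 form, on paths 1 and 2, as in `COC/[CH:5]=[CH:1]/[CH:3]=[CH:2]/C.FC[CH:9]=[O:6]>>COC[C@H:5]1[CH:1]=[CH:3][C@@H:2](C)[C@@H:9](CF)[O:6]1`. In the other, C5-C9 and C2-O6 form, on paths 3 and 4, as in `COC/[CH:5]=[CH:1]/[CH:3]=[CH:2]/C.FC[CH:9]=[O:6]>>COC[C@H:5]1[CH:1]=[CH:3][C@@H:2](C)[O:6][C@H:9]1CF`. Within a pairing the bonds are the same, and only the stereochemistry differs: paths 1 and 3 are endo, paths 2 and 4 exo. Each product is a ring of six atoms with one oxygen in it. In every product C1-C3 rises to a double bond, C5-C1 and C3-C2 drop to single bonds, and C9-O6 drops to a single bond.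

What could be said before any calculation? The forecaster reasoned, mistakenly, that the diene carbon bonding to C9 would carry more positive charge at the transition state; in such additions that carbon acts as the nucleophile, and positive charge builds at the end bonding to oxygen. It reasoned that the methyl group on C2 would be smaller and a slightly better donor. The methoxymethyl group on C5 should draw electron density away through its ether oxygen. The forecaster expected that paths 1 and 2 would lie below paths 3 and 4. It argued that the carbon-fluorine bond in the endo arrangement would gain from contact with the C1-C3 segment. The forecaster expected that endo would edge out exo in each pairing, and that the gap between pairings would be the wider one.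

Unless something else is named, an energy here is an electronic energy at ωB97M-V/def2-TZVP on geometries from B3LYP-D3(BJ)/def2-SVP in the gas phase and a barrier is counted from the separated molecules. On the order of the four paths, the blind forecast that the barriers would rise in the order path 1, path 2, path 3 and path 4 does not hold: in rising order of the barrier in electronic energy above the separated molecules at ωB97M-V/def2-TZVP//B3LYP-D3(BJ)/def2-SVP in the gas phase: path 3, 19.1 kcal/mol; path 1, 20.8 kcal/mol; path 4, 22.8 kcal/mol; path 2, 24.2 kcal/mol.

What do the four transition states look like? Each has the reacting atoms in a ring of six, and the distances across the forming bonds have to be known. For the endo arrangements the calculation has 2.02 Å for C5-C9 and 2.04 Å for C2-O6 at the transition state of path 3, and 2.03 Å for C2-C9 and 2.06 Å for C5-O6 at the transition state of path 1. For the exo arrangements the optimised structures have 2.09 Å for C5-C9 and 2.02 Å for C2-O6 at the transition state of path 4, and 2.10 Å for C2-C9 and 2.04 Å for C5-O6 at the transition state of path 2.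

A distance needs a measure of progress beside it. By bond order is meant the Wiberg bond order in the IAO basis, at B3LYP-D3(BJ)/def2-SVP. The two forming bonds have made 42% of their change in bond order on average at the transition state of path 3, and the two forming bonds have made 41% of their change in bond order on average at the transition state of path 1. In the exo arrangements, the two forming bonds have made 42% of their change in bond order on average at the transition state of path 4, and the two forming bonds have made 40% of their change in bond order on average at the transition state of path 2.

How evenly do the two new bonds form? The endo arrangements show a synchronicity of 0.84 at the transition state of path 3 and a synchronicity of 0.84 at the transition state of path 1. The exo arrangements show a synchronicity of 0.89 at the transition state of path 4 and a synchronicity of 0.88 at the transition state of path 2.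

Where on the path does each transition state stand? The transition state of path 3 is central, and the transition state of path 1 is central. The transition state of path 4 is central, while the transition state of path 2 is early.

What separates the two endo paths? Path 3 is favoured over path 1, of the paths computed, and the barrier in electronic energy above the separated molecules at ωB97M-V/def2-TZVP//B3LYP-D3(BJ)/def2-SVP in the gas phase of path 3 lies 1.7 kcal/mol below that of path 1. Two further gaps remain to be stated. The barrier in electronic energy above the separated molecules at ωB97M-V/def2-TZVP//B3LYP-D3(BJ)/def2-SVP in the gas phase of path 4 lies 3.7 kcal/mol above that of path 3. The barrier in electronic energy above the separated molecules at ωB97M-V/def2-TZVP//B3LYP-D3(BJ)/def2-SVP in the gas phase of path 2 lies 5.1 kcal/mol above that of path 3.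

How much of this hangs on the method used for the energy? The geometry calculation itself comes to a barrier of 13.3 kcal/mol in electronic energy above the separated molecules at B3LYP-D3(BJ)/def2-SVP in the gas phase on path 3. Next to it stands a barrier of 14.2 kcal/mol in electronic energy above the separated molecules at B3LYP-D3(BJ)/def2-SVP in the gas phase on path 1. A third value is a barrier of 16.2 kcal/mol in electronic energy above the separated molecules at B3LYP-D3(BJ)/def2-SVP in the gas phase on path 4. The fourth is a barrier of 16.5 kcal/mol in electronic energy above the separated molecules at B3LYP-D3(BJ)/def2-SVP in the gas phase on path 2.

How do the four products stand against the separated molecules? In rising order of the reaction energy in electronic energy between the separate, relaxed molecules of the two sides at ωB97M-V/def2-TZVP//B3LYP-D3(BJ)/def2-SVP in the gas phase: path 3, -31.8 kcal/mol; path 4, -30.1 kcal/mol; path 1, -29.0 kcal/mol, and path 2, -29.0 kcal/mol, about the same.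

Does the reaction energy go along with the barrier here?

Among the four paths, in four of the five pairs that differ in both, the lower barrier in electronic energy above the separated molecules at ωB97M-V/def2-TZVP//B3LYP-D3(BJ)/def2-SVP in the gas phase goes with the lower reaction energy between the separate, relaxed molecules of the two sides, in the other one with the higher; in one further pair the barrier differs though the reaction energy does not.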